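Look at the drawing with me before any energy comes up: `C=CC[N:4]=[N+:2]=[N-:5].N#C[C:3](C#N)=[CH2:8]>>C=CC[N:4]1[N:2]=[N:5][CH2:8][C:3]1(C#N)C#N`. What sits on the reacting atoms? On the left, the azide is a chain of three nitrogens, with N2 in the middle and N4 and N5 at the ends. N4 carries the allyl group, and N5 carries nothing at all. In the partner, C3 carries two cyano groups, while C8 is a bare methylene end. As drawn, from left to right, this step is a 1,3-dipolar cycloaddition of an azide to an alkene.

Which bonds must change? Read it off the product: N4-C3 forms and N5-C8 forms, in the same step. C3-C8 drops to a single bond, and so does N4-N2. The product holds a ring of five atoms: N4, N2, N5, C8 and C3. The double bond of the allyl group is drawn alike on both sides, and it stays outside that ring.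

The saddle point and the minima on both sides were optimised at B3LYP-D3(BJ)/def2-SVP, and every other level in this case is a single point on those structures. So here is what you should ask. How high is the barrier, and how far does that number differ from level to level? Here the level is B3LYP-D3(BJ)/def2-SVP in the gas phase, energies are told in electronic energy and a barrier is measured from the separated molecules, save where something else is named.

Take the shifts in order. What happens when you change only the basis set? Going from B3LYP-D3(BJ)/def2-SVP to B3LYP-D3(BJ)/def2-TZVP//B3LYP-D3(BJ)/def2-SVP, in electronic energy in the gas phase, raises the barrier, counted from the separated molecules, by 4.8 kcal/mol. And when you change only the functional? Going from B3LYP-D3(BJ)/def2-SVP to PBE0-D3(BJ)/def2-SVP//B3LYP-D3(BJ)/def2-SVP, in electronic energy in the gas phase, lowers the barrier, counted from the separated molecules, by 1.4 kcal/mol. Now change both: going from B3LYP-D3(BJ)/def2-SVP to PBE0-D3(BJ)/def2-TZVP//B3LYP-D3(BJ)/def2-SVP, in electronic energy in the gas phase, raises the barrier, counted from the separated molecules, by 2.6 kcal/mol. A third functional enters with a basis set of its own: going from B3LYP-D3(BJ)/def2-SVP to ωB97X-D/6-311+G(d,p)//B3LYP-D3(BJ)/def2-SVP, in electronic energy in the gas phase, raises the barrier, counted from the separated molecules, by 6.1 kcal/mol. Put that same functional on the basis set of the geometry's level: going from B3LYP-D3(BJ)/def2-SVP to ωB97X-D/def2-SVP//B3LYP-D3(BJ)/def2-SVP, in electronic energy in the gas phase, raises the barrier, counted from the separated molecules, by 3.6 kcal/mol.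

You have the shifts, so where do the barriers themselves stand? Level after level on the same structures (the saddle point and the minima on both sides, from B3LYP-D3(BJ)/def2-SVP), the barrier in electronic energy above the separated molecules in the gas phase reads 11.5 kcal/mol at B3LYP-D3(BJ)/def2-SVP, 16.3 kcal/mol at B3LYP-D3(BJ)/def2-TZVP, 10.1 kcal/mol at PBE0-D3(BJ)/def2-SVP, 14.1 kcal/mol at PBE0-D3(BJ)/def2-TZVP, 17.6 kcal/mol at ωB97X-D/6-311+G(d,p) and 15.1 kcal/mol at ωB97X-D/def2-SVP.

What about the two ends of the step, the separate azide and alkene on one side and the ring on the other? Keep the same order of levels. You start with a reaction energy of -20.6 kcal/mol in electronic energy between the separate, relaxed molecules of the two sides at B3LYP-D3(BJ)/def2-SVP in the gas phase, and next comes a reaction energy of -14.1 kcal/mol in electronic energy between the separate, relaxed molecules of the two sides at B3LYP-D3(BJ)/def2-TZVP//B3LYP-D3(BJ)/def2-SVP in the gas phase. Then you meet a reaction energy of -28.2 kcal/mol in electronic energy between the separate, relaxed molecules of the two sides at PBE0-D3(BJ)/def2-SVP//B3LYP-D3(BJ)/def2-SVP in the gas phase and a reaction energy of -23.6 kcal/mol in electronic energy between the separate, relaxed molecules of the two sides at PBE0-D3(BJ)/def2-TZVP//B3LYP-D3(BJ)/def2-SVP in the gas phase. The third functional brings a reaction energy of -24.3 kcal/mol in electronic energy between the separate, relaxed molecules of the two sides at ωB97X-D/6-311+G(d,p)//B3LYP-D3(BJ)/def2-SVP in the gas phase and a reaction energy of -27.4 kcal/mol in electronic energy between the separate, relaxed molecules of the two sides at ωB97X-D/def2-SVP//B3LYP-D3(BJ)/def2-SVP in the gas phase.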